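Which bonds are made and broken in `O=[N+]([O-])c1cccc([C@:3]2(C(F)(F)F)[CH2:5][C:2](=O)[O:7]2)c1>>O=[C:2]=[CH2:5].O=[N+]([O-])c1cccc([C:3](C(F)(F)F)=[O:7])c1`, and what does the barrier of this step come to in two kinds of calculation?

Start with the bonds: C5-C3 and O7-C2 break. No bond forms between atoms that are unbonded in the reactant. C5-C2 rises to a double bond, and C3-O7 rises to a double bond. The step drawn here, read from left to right, is a [2+2] cycloreversion of a beta-lactone to a ketene and a carbonyl compound.

Now let us go through the reactant patiently. It is a single molecule, and its core is a four-membered ring that runs from C3 to C5, on to C2, on to O7 and back to C3. C3 is the stereocentre of the molecule. Besides its ring bonds to C5 and O7, it bears a trifluoromethyl group and a phenyl ring with a nitro group in the meta position. That nitro group is drawn with formal charges, plus on nitrogen and minus on one oxygen. C5 is a methylene carbon, bonded to C3 and C2. C2 is the carbonyl carbon of the lactone: it carries a doubly bonded oxygen outside the ring and a single bond to the ring oxygen O7. O7 links C2 to C3, so the ring is a cyclic ester.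

The ring opens into two molecules. One is ketene, `[CH2:5]=[C:2]=O`, in which the methylene carbon C5 is doubly bonded to C2, and C2 still bears its carbonyl oxygen. The other is the ketone `[O:7]=[C:3](c1cccc([N+](=O)[O-])c1)C(F)(F)F`, in which O7 is a carbonyl oxygen on C3, and C3 still bears the trifluoromethyl group and the nitrophenyl ring but is a stereocentre no longer.

On geometries from B3LYP-D3(BJ)/def2-SVP throughout: electronic energies in the gas phase, with barriers from the reactant at its lowest located minimum. From M06-2X/def2-TZVP to ωB97M-V/def2-TZVP this step's barrier goes from 57.2 kcal/mol to 57.4 kcal/mol: by +0.2 kcal/mol. The 164 steps of its class computed alike show +0.7 kcal/mol in the median for that change, eight of ten between +0.1 kcal/mol and +1.6 kcal/mol: this step lies inside that span. For a next step of this class computed alike: add the class's median to the barrier at M06-2X/def2-TZVP and allow for 0.9 kcal/mol: in eight of ten or more of these steps the sum lay that near the barrier at ωB97M-V/def2-TZVP. For this step the sum is 57.9 kcal/mol and the barrier at ωB97M-V/def2-TZVP 57.4 kcal/mol: 0.5 kcal/mol apart, within the allowance; with nothing added the two barriers lie 0.2 kcal/mol apart; this step is itself among the 164 steps counted.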